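Here is the structure behind your question of what it costs this ring to leave its chair: `COc1cc(-c2no[c:2]([CH:3]3[CH2:1][CH2:6][N:4]([C:5](OC(C)(C)C)=[O:8])[CH2:7][CH2:9]3)n2)cc(OC)c1OC`. Start at the far end, at the benzene ring with its methoxy groups. That ring bonds to an oxadiazole ring, and the oxadiazole carbon C2 bonds to C3 of a saturated ring, C1-C6-N4-C7-C9-C3. Across that ring from C3 sits N4, which carries C5, with its carbonyl oxygen O8 and a tert-butoxy group. The saturated ring is the moving part. What happens here is a piperidine ring moving out of its chair. The labelled ring atoms are the ones to watch as it moves. A neural network potential named OrbMol v2 gave the coordinates and energies.

The forecaster looked only at the drawing, began from the familiar saturated carbocycle and then adjusted for the two substituted ring positions. The carbamate on N4 seemed to hold that nitrogen flat throughout the motion, with its lone pair feeding into C5. A flat nitrogen brought fewer eclipsing hydrogens and a ring already somewhat flattened there, which the forecaster took to lower both the barrier and the twist-boat slightly. The tert-butyl group pointed away and counted as a spectator. At C3, the oxadiazole could take a roughly pseudo-equatorial site in the twist-boat and rotate clear of the hydrogens on C1 and C9, adding little. The trimethoxyphenyl end looked too remote to matter. The forecaster therefore settled on a barrier a little below the carbocycle value and a twist-boat somewhat nearer the chair than in the carbocycle.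

The two minima are a chair and a twist-boat. The potential mimics ωB97M-V/def2-TZVPD. In the chair, C2 on C3 is equatorial. In the chair the angle sum at N4 is about 360°, at the transition state 360°, in the twist-boat about 360°. The twist about N4-C5 (zero when flat) measures about 5° at the saddle point. Barriers count from the starting form, in gas-phase electronic energy. From the chair, the ring makes a climb of 7.1 kcal/mol to the saddle point. The path began from a single initial conformer. For the barrier the guess was 9.8 kcal/mol, 2.7 kcal/mol too high. The second minimum sits 4.1 kcal/mol above the first. The twist-boat then faces 3.0 kcal/mol for the reverse step. The guess of 4.6 kcal/mol for end minus start turned out 0.5 kcal/mol too high. The other chair lies beyond this step and was left out.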